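`Cl[C:4]1=[CH:9][CH:2]=[CH:7]C1.FC(F)(F)[CH:1]=[O:6]>>FC(F)(F)[C@H:1]1[C@:4]2(Cl)C[C@@H:7]([CH:2]=[CH:9]2)[O:6]1`

On the way to the transition state, does the charge of the aldehyde carbon beside the trifluoromethyl group change by as much as that of the carbonyl oxygen?

As drawn, a five-membered diene ring bearing chlorine at one diene end meets trifluoroacetaldehyde, and a bridged bicyclic ether results. Two bonds form, C4-C1 and C7-O6, and the reacting atoms make a ring of six atoms in an endo transition state. For the diene and the aldehyde, where the path begins, the two partners lie side by side in one complex.

The IAO charges on the labelled atoms, at B3LYP-D3(BJ)/def2-SVP, in e, each at the reactant end of the path, at the transition state and at the product end: C4 -0.02, -0.01, 0.02; C9 -0.17, -0.09, -0.13; C2 -0.15, -0.14, -0.15; C7 -0.14, 0.01, 0.08; C1 0.22, 0.10, 0.04; O6 -0.33, -0.45, -0.40.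

C1 is the aldehyde carbon that carries the trifluoromethyl group, O6 is the oxygen double-bonded to it, and among the labelled atoms C1 and O6 have become more negative on the way to the transition state, by 0.12 e and 0.12 e, more than any other. C7 is the unsubstituted diene end, next to the ring methylene group and opposite the chlorine-bearing carbon; among the labelled atoms C7 has become more positive by 0.15 e on the way to the transition state, more than any other. Most of the shift in charge on the labelled atoms is done by the transition state.

Once more in the order reactant end of the path, transition state, product end, the bonds that change have these Wiberg orders (IAO basis, at B3LYP-D3(BJ)/def2-SVP): C4-C1 0.02, 0.48, 0.93; C7-O6 0.01, 0.31, 0.89; C9-C2 1.12, 1.45, 1.89; C4-C9 1.72, 1.30, 1.01; C2-C7 1.81, 1.42, 1.01; C1-O6 1.95, 1.44, 0.98.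

C4-C1 joins the chlorine-bearing diene carbon to the aldehyde carbon, whereas C7-O6 joins the other diene end to the carbonyl oxygen; among the bonds that form or break the one furthest along at the transition state is C4-C1, which forms, at 51% of its change in bond order; the one least far along is C7-O6, which forms, at 34%. The Wiberg orders of an atom's own changing bonds, summed at the reactant end of the path, then at the transition state, then at the product end: C1 (C4-C1 and C1-O6): 1.97, 1.92, 1.91, with less than 0.10 between the three; O6 (C7-O6 and C1-O6): 1.96, 1.75, 1.87, with its lowest value at the transition state; C7 (C7-O6 and C2-C7): 1.82, 1.73, 1.90, with a value at the transition state that is neither its lowest nor its highest by as much as 0.10.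

For the addition of the aldehyde group across the diene, the computed path has a barrier of 12.4 kcal/mol in electronic energy above the separated molecules at ωB97M-V/def2-TZVP//B3LYP-D3(BJ)/def2-SVP in the gas phase.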